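Start with the reactant as drawn, `[H]/N=[C:8](/C)[O:7][CH:3]=O`. An imine carbon, C8, carries an imine nitrogen, a methyl group and the oxygen O7. That oxygen belongs to a formate unit, whose carbon C3 bears the hydrogen H3 and a carbonyl oxygen. In the step, `[H]/N=[C:8](/C)[O:7][CH:3]=O>>[H]/N=[CH:8]/C.O=[C:3]=[O:7]`, C8-H3 forms, C3-H3 breaks and C8-O7 breaks, and carbon dioxide leaves. The reacting atoms H3, C3, O7 and C8 form a ring of four atoms at the transition state.

The second reactant is `[H]/N=[C:8](/C=O)[O:7][CH:3]=O`. A formyl group stands where the methyl group stood, and everything else is kept. The change sits directly on C8, an atom that takes up one bond and gives up another.

What would one expect from the structures alone? The forecaster pictured the step as a hydride moving from the formate carbon onto the imine carbon. It reasoned that the willingness of that carbon to take up electron density would govern the transition state. A formyl group was thought to pull density away from the carbon and to spread out any negative character that might build up there. The forecaster argued that a methyl group would push density toward the carbon and would offer no such spreading. The forecaster expected the formyl member to have the lower barrier, by a clear gap.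

A word on conventions: what follows is electronic energy at ωB97M-V/def2-TZVP on geometries from B3LYP-D3(BJ)/def2-SVP in the gas phase wherever nothing else is named, with each barrier counted from the minimum at the reactant end of the path. On the ordering of the pair, the blind forecast that the formyl member would have the lower barrier does not hold: the barrier in electronic energy above the minimum at the reactant end of the path at ωB97M-V/def2-TZVP//B3LYP-D3(BJ)/def2-SVP in the gas phase for the methyl member, 59.7 kcal/mol, is lower than that for the formyl member, 64.4 kcal/mol. For the size of the difference, the blind forecast of 4.0 kcal/mol for the gap by which the formyl member would lie below the other, both barriers taken in electronic energy above the minimum at the reactant end of the path at ωB97M-V/def2-TZVP//B3LYP-D3(BJ)/def2-SVP in the gas phase, came out 8.7 kcal/mol too large. Stated from one member to the other, the barrier in electronic energy above the minimum at the reactant end of the path at ωB97M-V/def2-TZVP//B3LYP-D3(BJ)/def2-SVP in the gas phase of the formyl member lies 4.7 kcal/mol above that of the methyl member.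

Now the two transition states, bond by bond. For what comes next, the bond orders are of Wiberg's kind, in the IAO basis and the charges are IAO charges, at B3LYP-D3(BJ)/def2-SVP. The changed group stands on C8, and the bond that C8 gives up comes up for inspection at once. In the optimised structures, C8-O7 at the transition state of the methyl member, 2.09 Å, is longer than that bond at the transition state of the formyl member, 1.92 Å. Within each member this bond can be set against the arriving hydrogen: at the transition state of the methyl member, C8-O7 is further along than C8-H3, and at the transition state of the formyl member, C8-H3 is less advanced than C8-O7. The bond that C8 takes up is the next one to ask about, and here C8-H3 at the transition state of the methyl member, 1.61 Å, is longer than that bond at the transition state of the formyl member, 1.52 Å. On the formate side of the ring, C3-H3 at the transition state of the formyl member, 1.30 Å, is longer than that bond at the transition state of the methyl member, 1.26 Å.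

The charges on the two ends of the breaking bond come next. At the carbon, the charge on C8 at the transition state of the formyl member, 0.23 e, is more negative than that at the transition state of the methyl member, 0.32 e. At the oxygen, the charge on O7 at the transition state of the methyl member, -0.50 e, is more negative than that at the transition state of the formyl member, -0.45 e. As for the place of the saddle point on the path, the transition state is central in both members. At the product end, the reaction energy in electronic energy between the minima at the two ends of the path at ωB97M-V/def2-TZVP//B3LYP-D3(BJ)/def2-SVP in the gas phase for the formyl member, -19.1 kcal/mol, is lower than that for the methyl member, -17.5 kcal/mol.

Which distance at the transition state goes with the lower barrier?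

In this pair the lower barrier in electronic energy above the minimum at the reactant end of the path at ωB97M-V/def2-TZVP//B3LYP-D3(BJ)/def2-SVP in the gas phase goes with the longer C8-O7 distance at the transition state.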